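Question: which bonds have to be made and broken in `CS(=O)(=O)[N:2]=[N+:3]=[N-:8].Brc1ccc(C[C:6]#[CH:1])cc1>>CS(=O)(=O)[n:2]1[n:3][n:8][cH:1][c:6]1Cc1ccc(Br)cc1`, and what sits at the atoms that react?

The bonds to be made are N2-C6 and N8-C1, and the bond that changes its drawn character in the alkyne is C6-C1.

As drawn, from left to right, this step is a 1,3-dipolar cycloaddition of an azide to an alkyne.

The azide is `CS(=O)(=O)[N:2]=[N+:3]=[N-:8]`, methanesulfonyl azide. A methyl group and two doubly bound oxygens sit on its sulfur, and the sulfur is bound to N2, the substituted end of the chain of N2, N3 and N8. As drawn, N3 carries the formal positive charge and N8 the formal negative charge. The alkyne is `[CH:1]#[C:6]Cc1ccc(Br)cc1`, a terminal alkyne. C1 is its terminal carbon and bears a hydrogen. C6 is the inner alkyne carbon and bears a methylene group, which links it to a benzene ring with bromine para to that methylene. C6-C1 is the triple bond of the alkyne and a bond of the new ring in the product. The drawing marks no bond as broken. The product is `CS(=O)(=O)[n:2]1[n:3][n:8][cH:1][c:6]1Cc1ccc(Br)cc1`. New in it is a five-membered triazole ring, with three nitrogens from the azide and two carbons from the alkyne. N2 in that ring now bears the sulfonyl group and C6, its neighbour, the methylene group; C1 bears the hydrogen and is the neighbour of N8.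

Measured from the separated molecules, the two barriers share one level, B3LYP-D3(BJ)/def2-SVP in the gas phase, which also gave geometries and harmonic frequencies; in this class two molecules meet at the saddle point. A barrier with zero-point energy is the electronic barrier plus the change in the energy that vibrations retain at absolute zero. This step's barrier is 7.1 kcal/mol in electronic energy and 8.1 kcal/mol with zero-point energy: a correction of +1.0 kcal/mol. 177 of this class's steps give a median correction of +0.7 kcal/mol; their middle four fifths span +0.5 kcal/mol to +0.9 kcal/mol; the step told here lies over that range. An estimate for a further step of the class: its electronic barrier and 0.7 kcal/mol on top, give or take 0.2 kcal/mol; at least four counted steps in five bear that out. Applied here the rule yields 7.8 kcal/mol, the calculation 8.1 kcal/mol; that leaves 0.3 kcal/mol, which is outside the margin. This step's electronic barrier is better taken from ωB97M-V/def2-TZVP, which on the same geometries gives 14.9 kcal/mol.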